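`Fc1ccccc1[C:9]#[N+:5][S-:3].NC(=O)[CH:4]=[CH2:6]`

Two bonds have to form, C9-C6 and S3-C4. C6-C4, drawn double in the reactant, drops to a single bond, and C9-N5, drawn triple in the reactant, is drawn double in the product. Three atoms of one molecule, C9, N5 and S3, meet two atoms of the other, C4 and C6. As drawn, N5 carries a positive formal charge and S3 a negative one, while C4 bears the amide group and C6 is the methylene end of the partner `[CH2:6]=[CH:4]C(N)=O`. Both products, `NC(=O)[C@H:4]1[CH2:6][C:9](c2ccccc2F)=[N:5][S:3]1` and `CCCC1=NS[C@H](C(N)=O)C1`, hold a five-membered ring.

The two reactions differ in one group, the one on C9. It is 2-fluorophenyl in `Fc1ccccc1[C:9]#[N+:5][S-:3]` and propyl in `CCC[C:9]#[N+:5][S-:3]`. The fluorine stands on the ring carbon next to the one bound to C9, and the propyl group is a chain of three carbons bound to C9 through its end. The change sits on a reacting atom: C9 gains a bond, C9-C6. S3, the far end of the three-atom unit, lies two bonds away from C9.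

What does this exchange do to the barrier? Does it touch C9-C6, the bond at the varied atom, in a way that it leaves S3-C4 alone? How evenly do the two new bonds develop, and where does the step end?

All energies here share one convention: barriers are counted from the separated molecules; unless something else is named they are given in electronic energy, in the gas phase, at ωB97M-V/def2-TZVP//B3LYP-D3(BJ)/def2-SVP. In the calculation, going from the 2-fluorophenyl member to the propyl member lowers the barrier in electronic energy above the separated molecules at ωB97M-V/def2-TZVP//B3LYP-D3(BJ)/def2-SVP in the gas phase by 1.1 kcal/mol, from 5.8 kcal/mol to 4.7 kcal/mol.

The next place to look is the transition state of each member. The bond to ask about at the outset is C9-C6, on the atom that carries the group, and then comes S3-C4. How far has each of them come? For that question, the bond orders are of Wiberg's kind, in the IAO basis, at B3LYP-D3(BJ)/def2-SVP. Along the path, the transition state is early in both members. Set side by side, the two members are about the same in the mean share of their change in bond order that the two forming bonds have made, the share of its change in bond order that C9-C6 has made, the share of its change in bond order that S3-C4 has made and the synchronicity, all at the transition state.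

That leaves the end of the step, where C4 is bound to S3 and C6 to C9 in each member. For this end point, the calculation finds that the reaction energy in electronic energy between the separate, relaxed molecules of the two sides at ωB97M-V/def2-TZVP//B3LYP-D3(BJ)/def2-SVP in the gas phase for the 2-fluorophenyl member, -53.8 kcal/mol, is lower than that for the propyl member, -52.2 kcal/mol.

Computed barriers also exist for the method of the optimised structures themselves: the barrier in electronic energy above the separated molecules at B3LYP-D3(BJ)/def2-SVP in the gas phase for the 2-fluorophenyl member, 1.5 kcal/mol, is higher than that for the propyl member, -1.3 kcal/mol.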